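`C[C:9](C)=[N:5]/[C:1](N)=[CH:8]/C`

C9 carries two methyl groups, C1 carries an amino group, and C8 carries one methyl group and one hydrogen in the reaction `C[C:9](C)=[N:5]/[C:1](N)=[CH:8]/C>>C[C:9]1(C)[N:5]=[C:1](N)[CH:8]1C`. A carbon-carbon bond forms, a carbon-nitrogen single bond becomes a double bond, a carbon-carbon double bond becomes a single bond and a carbon-nitrogen double bond becomes a single bond: this pattern the step shares with the other members of its class, steps that start from one molecule, all from a public data set, all recomputed alike. Of a structure only the changing bonds, and which of them have an atom in common, decide on membership; 10 non-hydrogen atoms is the largest member's size.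

What kind of molecule is the reactant? It is an open chain with two double bonds: C9 is double-bonded to N5, N5 is single-bonded to C1, and C1 is double-bonded to C8. N5 carries nothing beyond its two neighbours in the chain, and C9 and C8 stand at the two ends of it.

Which bonds change between these atoms? The two ends join, and the new C9-C8 bond forms. C9-N5 drops to a single bond, C1-C8 drops to a single bond, and C1-N5 rises to a double bond. At the saddle point the reacting atoms form a ring of four atoms.

What is new in the product? It is a four-membered ring of three carbons and one nitrogen. In that ring C9 is a saturated carbon with two methyl groups, C8 is a saturated carbon with a methyl group and a hydrogen, and C1 bears the amino group and the double bond to N5.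

On geometries from B3LYP-D3(BJ)/def2-SVP throughout: electronic energies in the gas phase, with barriers from the minimum at the reactant end of the path.

Between M06-2X/def2-TZVP and ωB97M-V/def2-TZVP this step's barrier moves by -1.8 kcal/mol: from 35.6 kcal/mol to 33.8 kcal/mol. The 289 steps of its class computed alike show -2.1 kcal/mol in the median for that change, eight of ten between -2.8 kcal/mol and -1.5 kcal/mol: this step lies inside that span. The barrier at ωB97M-V/def2-TZVP of a next step computed alike is estimated by its barrier at M06-2X/def2-TZVP with the class's median added, give or take 0.7 kcal/mol: of the steps counted, eight of ten or more bear that out. Two distances for this step: 1.8 kcal/mol between its barriers at M06-2X/def2-TZVP and at ωB97M-V/def2-TZVP as they stand, 0.3 kcal/mol once the median is added (33.5 kcal/mol): the latter is within the allowance. This step belongs to the 289 steps counted.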